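The ethyl member: `CCc1cccc([C:6]#[N+:7][S-:9])c1.Br[C:5]#[CH:2]>>CCc1cccc(-[c:6]2[n:7][s:9][c:5](Br)[cH:2]2)c1`. The trifluoroacetyl member: `O=C(c1cccc([C:6]#[N+:7][S-:9])c1)C(F)(F)F.Br[C:5]#[CH:2]>>O=C(c1cccc(-[c:6]2[n:7][s:9][c:5](Br)[cH:2]2)c1)C(F)(F)F`. The pair shown is made of two reactions of a single class: from left to right as drawn, a 1,3-dipolar cycloaddition of a nitrile sulfide to an alkyne each time.

One swap separates the two: the ethyl member has an ethyl group on the benzene ring, and the trifluoroacetyl member has a trifluoroacetyl group at that ring position, bound through its carbonyl carbon, which also bears a trifluoromethyl group. Left-hand side, each member: two separate molecules. One is the nitrile sulfide: C6 carries the benzene ring and is triply bonded to N7, N7 has a formal positive charge and is bonded to S9, and S9 has a formal negative charge. The other is the alkyne, with a triple bond between C2 and C5, hydrogen on C2 and bromine on C5. Right-hand side, each member: one molecule, an isothiazole. Its ring runs C6, N7, S9, C5, C2, and the formal charges are gone. Two bonds form, for both members alike: C6-C2 and S9-C5. Nothing is broken outright: C6-N7 and C2-C5, triple on the left, are ring bonds on the right. Where the swapped group stands: on neither C6 nor a neighbour of it. On the left it is on the benzene ring, meta to the ring carbon bonded to C6; on the right it keeps that meta position, with C6 a member of the isothiazole ring.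

Which member has the lower, that is the more negative, reaction energy is said only for differences above 1.0 kcal/mol; the four numbers rest on the structures optimised in the gas phase; one definition serves both members: right-hand side less left-hand side, taken between the separate, relaxed molecules of the two sides; neither the kind of energy nor the level changes: each number is an electronic reaction energy at B3LYP-D3(BJ)/def2-SVP. The ethyl member's reaction energy in the gas phase amounts to -83.8 kcal/mol, the trifluoroacetyl member's to -86.4 kcal/mol; the two differ by 2.6 kcal/mol, with the trifluoroacetyl member the lower. For the reaction energy in a conductor-like polarizable continuum model of acetonitrile the calculation returns -80.2 kcal/mol for the ethyl member and -82.5 kcal/mol for the trifluoroacetyl member; the two differ by 2.3 kcal/mol, with the trifluoroacetyl member the lower. The trifluoroacetyl member's reaction energy less the ethyl member's equals the energy of an exchange on paper, in which the trifluoroacetyl member's reaction runs forwards and the ethyl member's backwards. The shifts from the gas phase to the conductor-like model of acetonitrile are +3.6 kcal/mol (the ethyl member) and +3.9 kcal/mol (the trifluoroacetyl member): the difference goes from -2.6 kcal/mol to -2.3 kcal/mol, a change of 0.3 kcal/mol. For 363 pairs from 281 reactions of the class, a pair's difference changes by a median of 0.4 kcal/mol, against 3.5 kcal/mol for a reaction energy alone, both as sizes; in eight pairs out of ten the change is 1.0 kcal/mol or less; a lower member can be named in the gas phase in 186 pairs: in the conductor-like model of acetonitrile the same member is lower in 168, the other in 6, and the call is too close in 12; this pair was itself counted. In the case of one more pair from this class, carry the difference in the gas phase over unchanged; eight times out of ten the difference in the conductor-like model of acetonitrile lies within 1.0 kcal/mol of that; the lower member stays the lower in 168 of 186 pairs that can be ranked; the 0.4 kcal/mol of a difference compares with 3.5 kcal/mol for a reaction energy on its own: at least double; the accuracy of the continuum model is not what these counts test. Carried over unchanged, this pair's difference would be off by 0.3 kcal/mol, within the 1.0 kcal/mol allowed; the ranking is the same both times: the trifluoroacetyl member lies lower in the gas phase and in the conductor-like model of acetonitrile.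

How often such an estimate holds was counted on some computed cases of the class; for further cases it may hold less often.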